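What has to be made and what has to be broken in `CCOc1cc[n:3][c:2]([N:1]=[N+:4]=[N-:8])c1>>CCOc1cc[n:3]2[c:2](c1)[n:1][n:4][n:8]2`? One bond has to be made, N3-N8, between the ring nitrogen N3 and the terminal nitrogen N8 of the azide chain, and no bond has to break. Throughout, by bond order is meant the Wiberg bond order in the IAO basis. In that count two further bonds take part: C2-N1, which links the ring carbon C2 to the chain, moves up in order, and N4-N8, inside the chain, moves down.

On the left, the chain of N1, N4 and N8 hangs from C2, with a positive formal charge on N4 and a negative one on N8. C2 is the neighbour of N3 in a six-membered ring. That ring also carries an ethoxy group, which bears no label. On the right, the formal charges are gone. The product is drawn with a five-membered ring fused to the six-membered one. N3, C2, N1, N4 and N8 make up the new ring.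

The step drawn here, read from left to right, is an azide-tetrazole ring closure.

What is still open? How high the path climbs, where on it the transition state stands, whether the path halts anywhere, and how the one new bond develops along the stretch in which the bonds change. The drawing settles none of these.

The distance to keep an eye on is the gap between N3 and N8. Unless something else is named, an energy here is an electronic energy at B3LYP-D3(BJ)/def2-SVP in the gas phase, and a barrier is counted from the minimum at the reactant end of the path. Take a point on the climb, and look at N3 and N8 there. 25% into the stretch of the path in which the bonds change, the electronic energy at B3LYP-D3(BJ)/def2-SVP in the gas phase stands at 18.3 kcal/mol above the minimum at the reactant end of the path; N3-N8 is 2.22 Å long (bond order 0.23).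

Where, then, is the top of the climb? The transition state comes at 47% of the stretch of the path in which the bonds change. Going by the bonds themselves, what kind of transition state is that? Judged by how far the bond changes have come, the transition state is early. And how high is it? The climb comes out as a 20.1 kcal/mol barrier in electronic energy above the minimum at the reactant end of the path at B3LYP-D3(BJ)/def2-SVP in the gas phase. The same climb is given as a 19.6 kcal/mol barrier in electronic energy above the minimum at the reactant end of the path at ωB97M-V/def2-TZVP//B3LYP-D3(BJ)/def2-SVP in the gas phase.

Does the path stop anywhere on the way? The path has a single stage. And at what place along the stretch does the new bond reach the midpoint of its change? N3-N8 reaches half of its change at 60% of the stretch of the path in which the bonds change.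

One more look at the gap between N3 and N8 is needed, at a point past the top. What is left to go from there, and where does the path finish in energy? 95% into the stretch of the path in which the bonds change, the electronic energy at B3LYP-D3(BJ)/def2-SVP in the gas phase stands at 6.6 kcal/mol above the minimum at the reactant end of the path; N3-N8 is 1.47 Å long (bond order 1.05). At 95% of that stretch the path is not yet at its end: the energy there lies 5.1 kcal/mol above the minimum at the product end of the path. The calculation gives a reaction energy in electronic energy between the minima at the two ends of the path at B3LYP-D3(BJ)/def2-SVP in the gas phase that comes to 1.5 kcal/mol. This step's reaction energy is better taken from ωB97M-V/def2-TZVP, which on the same geometries gives -4.3 kcal/mol. In electronic energy the step is therefore downhill, not uphill.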